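`C1CC12[CH:9]=[CH:3][CH:2]=[CH:1]2.COC(OC)[CH:8]=[O:7]`

Two new bonds to make here, C9-C8 and C1-O7, in `C1CC12[CH:9]=[CH:3][CH:2]=[CH:1]2.COC(OC)[CH:8]=[O:7]>>COC(OC)[C@H:8]1[C@@H:9]2C3(CC3)[C@@H:1]([CH:2]=[CH:3]2)[O:7]1`. Reading the drawing for later: C9 and C1 are the two ring carbons joined to the spiro carbon, which also belongs to the cyclopropane. C8 is the aldehyde carbon, it carries the dimethoxymethyl group, and O7 is its oxygen. C9-C3 drops to a single bond, C2-C1 drops to a single bond, C8-O7 drops to a single bond, and C3-C2 rises to a double bond. A new ring closes through C8, C9, C3, C2, C1 and O7, six atoms as drawn, and the saddle point on this path is the endo one. As drawn, from left to right, this step is a hetero-Diels-Alder reaction of a diene with a heterodienophile.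

Open questions for myself: how high is this saddle point, and where does its number land each time the kind of energy changes? Energies are given in electronic energy at ωB97M-V/def2-TZVP//B3LYP-D3(BJ)/def2-SVP in the gas phase and a barrier is counted from the separated molecules, unless something else is named. The bare electronic number is the place to start, and the calculation gives a barrier of 18.2 kcal/mol at ωB97M-V/def2-TZVP//B3LYP-D3(BJ)/def2-SVP in the gas phase, in electronic energy, above the separated molecules. Zero-point energy is the next term to bring in. With that term the saddle point stands at a barrier of 20.0 kcal/mol at ωB97M-V/def2-TZVP//B3LYP-D3(BJ)/def2-SVP in the gas phase, in electronic energy with zero-point energy, above the separated molecules. Enthalpy is the next stop, and it comes out as a barrier of 19.2 kcal/mol at ωB97M-V/def2-TZVP//B3LYP-D3(BJ)/def2-SVP in the gas phase, in enthalpy, above the separated molecules. Free energy comes after that, in its plain harmonic form, with a barrier of 33.3 kcal/mol at ωB97M-V/def2-TZVP//B3LYP-D3(BJ)/def2-SVP in the gas phase, in free energy (harmonic, 1 atm), above the separated molecules. Swapping the treatment of the low modes brings a barrier of 33.9 kcal/mol at ωB97M-V/def2-TZVP//B3LYP-D3(BJ)/def2-SVP in the gas phase, in free energy (low modes after Grimme, 1 atm), above the separated molecules.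

Last switch: the standard state. A standard state is the reference concentration at which each dissolved species is counted, and for a dissolved reaction that reference is a molar concentration. The harmonic route on this reference arrives at a barrier of 31.4 kcal/mol at ωB97M-V/def2-TZVP//B3LYP-D3(BJ)/def2-SVP in the gas phase, in free energy (harmonic, 1 M), above the separated molecules. The low-mode route on it arrives at a barrier of 32.0 kcal/mol at ωB97M-V/def2-TZVP//B3LYP-D3(BJ)/def2-SVP in the gas phase, in free energy (low modes after Grimme, 1 M), above the separated molecules.

Now where the step leads. The path ends with a reaction energy of -4.0 kcal/mol at ωB97M-V/def2-TZVP//B3LYP-D3(BJ)/def2-SVP in the gas phase, in electronic energy, between the minima at the two ends of the path. The same path carries a reaction energy of 1.0 kcal/mol at B3LYP-D3(BJ)/def2-SVP in the gas phase, in electronic energy, between the minima at the two ends of the path.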